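`O=[C:5]=[CH:6]Cl.C[Si](C)(C)OC[CH:8]=[O:9]>>C[Si](C)(C)OC[C@H:8]1[C@@H:6](Cl)[C:5](=O)[O:9]1`

`O=[C:5]=[CH:6]F.C[Si](C)(C)OC[CH:8]=[O:9]>>C[Si](C)(C)OC[C@H:8]1[C@@H:6](F)[C:5](=O)[O:9]1`

Taken from left to right as drawn, the one reaction is a [2+2] cycloaddition of a ketene with a carbonyl compound to a beta-lactone and so is the other.

One atom separates the two reactions as drawn: the chlorine on C6 in the chloro member is a fluorine on C6 in the fluoro member. On the left-hand side of each member stand two separate molecules. One is a ketene, in which C5 carries a double bond to oxygen and a double bond to C6, and C6 carries a hydrogen and the halogen. The other, the same molecule in both members, is `C[Si](C)(C)OC[CH:8]=[O:9]`, a carbonyl compound whose C8 is double-bonded to O9 and carries a hydrogen and a chain ending in the trimethylsilyl group. On the right-hand side of each member stands one molecule, a beta-lactone with a four-membered ring. The atoms of that ring are C5, C6, C8 and O9. The right-hand side has two bonds that the left-hand side lacks: C6-C8 and C5-O9. Gone are two double bonds: C6-C5 drops to a single bond, and C8-O9 drops to a single bond. The halogen stands directly on C6, an atom whose bonds change, on both sides: on the left on the terminal carbon of the ketene, on the right on the ring carbon bonded to C5 and C8.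

For both members the reaction energy is taken between the separate, relaxed molecules of the two sides, right-hand side less left-hand side; the four numbers rest on the structures optimised at B3LYP-D3(BJ)/def2-SVP, on which the harmonic frequencies are computed at the same level; neither the level nor the medium changes: each number is a reaction energy at B3LYP-D3(BJ)/def2-SVP in the gas phase; lower means more negative or less positive, and a lower member is named only where the two differ by more than 1.0 kcal/mol; each free energy is that of ideal gases at 1 atm and 298.15 K; two molecules end as one in both reactions: translation and rotation are given up for vibration, a loss of entropy that the free energy counts and the electronic energy does not.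

In electronic energy the reaction energy of the chloro member is -40.5 kcal/mol and that of the fluoro member -47.7 kcal/mol, so that the fluoro member lies 7.2 kcal/mol lower.

The chloro member has a reaction energy of -21.4 kcal/mol in free energy, the fluoro member one of -28.3 kcal/mol; the difference comes to 6.9 kcal/mol, and the lower value belongs to the fluoro member.

Subtracting the chloro member's reaction energy from the fluoro member's gives the energy of a formal exchange: the fluoro member's reaction forwards, the chloro member's backwards.

On going from electronic energy to free energy the reaction energy of the chloro member shifts by +19.1 kcal/mol, the one of the fluoro member by +19.4 kcal/mol: the difference goes from -7.2 kcal/mol to -6.9 kcal/mol, a change of 0.3 kcal/mol.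

In this class, where 461 pairs of 357 reactions are counted, by size, reaction energies shift by 18.1 kcal/mol in the median and differences change by 0.3 kcal/mol; eight in ten differences change by no more than 0.7 kcal/mol; a lower member can be named in electronic energy in 393 pairs: in free energy the same member is lower in 378, the other in none, and the call is too close in 15; this pair was itself counted.

Looking ahead to the next pair of this class, the difference in electronic energy is kept as the estimate in free energy, with 0.7 kcal/mol either way covering eight cases out of ten; the ranking is kept in 378 of 393 ranked pairs; one reaction energy alone shifts by 18.1 kcal/mol in the median, at least double the 0.3 kcal/mol of a difference; agreement between the two settings is counted; the accuracy of the harmonic treatment is a separate matter.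

Held against that rule, this pair's difference changes by 0.3 kcal/mol, within the rule's 0.7 kcal/mol; in electronic energy as in free energy, the lower reaction energy belongs to the fluoro member.

How often such an estimate holds was counted on some computed cases of the class; for further cases it may hold less often.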